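A: Start from the drawing. The hydrogen member is `C[C:6](C)=[N:5][CH:9]=[N+:2]=[CH-:7]`, the methyl member is `C[C-:7]=[N+:2]=[CH:9][N:5]=[C:6](C)C`. The chain runs from C7 through N2, C9 and N5 to C6. C7 carries the formal negative charge, N2 the positive one, and C6 bears two methyl groups.

B: Which bond closes the ring?

A: C6-C7 forms, and the product `C[C:6]1(C)[CH:7]=[N:2][CH:9]=[N:5]1` is a ring of five atoms. The varied group sits on C7 itself, an atom that gains a bond.

B: What would one expect from a methyl group at that place?

A: The forecaster weighed two effects. It reasoned that a methyl group on C7 would meet the two methyl groups on C6 at some cost. It also reasoned that the methyl group would release electrons onto the carbon that bears the negative charge, and that this would destabilise the open form. The forecaster thought the terminus would already be more bent in the reactant, so that reaching the closing geometry should take less reorganisation. The forecaster judged that the first effect would count for less than the second.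

B: Give me the convention for the energies, then the outcome.

A: Throughout, barriers are counted from the minimum at the reactant end of the path; unless something else is named they are given in electronic energy, in the gas phase, at ωB97M-V/def2-TZVP//B3LYP-D3(BJ)/def2-SVP. On the question of which member, the blind forecast that the methyl member would have the lower barrier holds: the barrier in electronic energy above the minimum at the reactant end of the path at ωB97M-V/def2-TZVP//B3LYP-D3(BJ)/def2-SVP in the gas phase for the methyl member, 9.3 kcal/mol, is lower than that for the hydrogen member, 10.4 kcal/mol.

B: And the size of the difference?

A: In the calculation, the barrier in electronic energy above the minimum at the reactant end of the path at ωB97M-V/def2-TZVP//B3LYP-D3(BJ)/def2-SVP in the gas phase of the methyl member lies 1.1 kcal/mol below that of the hydrogen member. As for the margin, the blind forecast of 1.5 kcal/mol for the gap by which the methyl member would lie below the other, both barriers taken in electronic energy above the minimum at the reactant end of the path at ωB97M-V/def2-TZVP//B3LYP-D3(BJ)/def2-SVP in the gas phase, came out 0.4 kcal/mol too large, which counts as a hit.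

B: Now the two saddle points. How far has the new bond come?

A: A definition is needed here: by bond order is meant the Wiberg bond order in the IAO basis, at B3LYP-D3(BJ)/def2-SVP. With that in hand, the share of its change in bond order that C6-C7 has made at the transition state of the hydrogen member, 20%, and that at the transition state of the methyl member, 19%, are about the same. On the position along the path, the transition state is early in both members.

B: Where does each step end?

A: For the two products, the reaction energy in electronic energy between the minima at the two ends of the path at ωB97M-V/def2-TZVP//B3LYP-D3(BJ)/def2-SVP in the gas phase for the methyl member, -57.8 kcal/mol, is lower than that for the hydrogen member, -54.7 kcal/mol.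

B: Does the geometry's own level give barriers too?

A: The hydrogen member has a 12.0 kcal/mol barrier in electronic energy above the minimum at the reactant end of the path at B3LYP-D3(BJ)/def2-SVP in the gas phase for the hydrogen member. The methyl member has an 11.2 kcal/mol barrier in electronic energy above the minimum at the reactant end of the path at B3LYP-D3(BJ)/def2-SVP in the gas phase for the methyl member.

B: How long is the forming bond at each transition state?

A: In the optimised structures, C6-C7 at the transition state of the methyl member, 2.66 Å, is longer than that bond at the transition state of the hydrogen member, 2.60 Å.

B: Does that distance go along with the barrier in this pair?

A: In this pair the lower barrier in electronic energy above the minimum at the reactant end of the path at ωB97M-V/def2-TZVP//B3LYP-D3(BJ)/def2-SVP in the gas phase goes with the longer C6-C7 distance at the transition state.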